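`C[N+:4](C)([CH2:1][CH3:3])[CH-:7]CC#N`

Straight off the drawing: the cationic nitrogen N4 carries two methyl groups, an ethyl group bound through C1, and the carbanion carbon C7, which bears one hydrogen and a cyanomethyl group: `C[N+:4](C)([CH2:1][CH3:3])[CH-:7]CC#N>>[CH2:3]=[CH2:1].C[N:4](C)[CH2:7]CC#N`. The step drawn here, read from left to right, is an alpha',beta elimination of a free ammonium ylide over five centres, the ylide carbon taking the beta hydrogen, giving an alkene and a tertiary amine. The left side is one molecule, the ylide `[CH3:3][CH2:1][N+:4](C)(C)[CH-:7]CC#N`, with a formal plus on N4 and a formal minus on its neighbour C7. The right side is two molecules: ethene, `[CH2:3]=[CH2:1]`, and the tertiary amine `C[N:4](C)[CH2:7]CC#N`. C3 is the methyl carbon of the ethyl group and holds three hydrogens, H3 among them; C1 is its methylene partner on N4. The one new bond to hydrogen is H3-C7, which forms as H3 passes from C3 to C7. H3-C3 breaks, and C1-N4 breaks. C3-C1 rises to a double bond, and that pair of carbons is the ethene. On the product side, N4 has three carbon neighbours and no formal charge, and C7 is a methylene carbon with two hydrogens, joined to N4 and to the carbon bearing the cyano group. Reaction energies are differences between the separate, relaxed molecules of the two sides; the geometries come from B3LYP-D3(BJ)/def2-SVP and stay the same at both levels; the comparison is of electronic energies in the gas phase. The reaction energy of this step is -39.5 kcal/mol at B3LYP/def2-SVP, -31.7 kcal/mol at B3LYP-D3(BJ)/def2-SVP, a shift of +7.8 kcal/mol. Among the 34 steps counted for this class, the shift has its median at +7.7 kcal/mol; +6.8 kcal/mol to +7.9 kcal/mol holds eight of ten; among those counted, this step lies inside that span. For a further step of this class, add 7.7 kcal/mol to the value at B3LYP/def2-SVP, and the result estimates its reaction energy at B3LYP-D3(BJ)/def2-SVP, give or take 0.9 kcal/mol (how far the span above reaches from its median); the margin tells how well the one level can stand in for the other in this class, not how accurate either is. Worked on this step, -39.5 kcal/mol plus 7.7 kcal/mol makes -31.8 kcal/mol, where B3LYP-D3(BJ)/def2-SVP gives -31.7 kcal/mol; 0.1 kcal/mol apart, inside the margin.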